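Which bonds have to be made and which broken in `FC(F)[C:9]#[N+:7][S-:1].CN(C)C(=O)[C:8]#[N:5]>>CN(C)C(=O)[c:8]1[s:1][n:7][c:9](C(F)F)[n:5]1`?

The step drawn here, read from left to right, is a 1,3-dipolar cycloaddition of a nitrile sulfide to a nitrile.

Two bonds form, C9-N5 and S1-C8, and each joins one reactant to the other. No bond is drawn as breaking. C9-N7 and N5-C8 are drawn as triple bonds on the reactant side and stand as ring bonds on the product side.

What are the two reactants? `FC(F)[C:9]#[N+:7][S-:1]` is the nitrile sulfide: C9 is triple-bonded to N7, which carries the formal positive charge, and N7 is bonded to S1, which carries the formal negative charge. `CN(C)C(=O)[C:8]#[N:5]` is the nitrile: N5 is its terminal nitrogen, triple-bonded to C8.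

What sits at the reacting atoms? C9 bears a difluoromethyl group, whose carbon holds two fluorines and one hydrogen. C8 bears a dimethylamide group, attached through its carbonyl carbon. S1 and N5 carry no substituent on the reactant side.

What is the product? `CN(C)C(=O)[c:8]1[n:5][c:9](C(F)F)[n:7][s:1]1` is a single molecule with a five-membered ring of one sulfur, two nitrogens and two carbons. It carries no formal charge. The ring runs from S1 to N7, C9, N5 and C8, and C8 closes back to S1.

The geometries come from B3LYP-D3(BJ)/def2-SVP and stay the same at both levels; all energies are electronic energies in the gas phase; a reaction energy is the difference between the separate, relaxed molecules of the two sides.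

At B3LYP/def2-SVP this step's reaction energy is -55.4 kcal/mol; at B3LYP-D3(BJ)/def2-SVP it is -61.9 kcal/mol; the shift is -6.5 kcal/mol.

In this class, with 61 steps counted, the same change of level shifts the reaction energy by -7.0 kcal/mol in the median, by -7.8 kcal/mol to -5.9 kcal/mol in eight of ten; this step is among those counted and lies inside that span.

On a further step of the class, take 7.0 kcal/mol off the value at B3LYP/def2-SVP, and the result estimates its reaction energy at B3LYP-D3(BJ)/def2-SVP, give or take 1.1 kcal/mol, as far as that span reaches from the median; the margin tells how well the one level can stand in for the other in this class, not how accurate either is.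

On this step: -55.4 kcal/mol less 7.0 kcal/mol gives -62.4 kcal/mol; at B3LYP-D3(BJ)/def2-SVP the calculation gives -61.9 kcal/mol, a gap of 0.5 kcal/mol, inside the margin.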